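How far along its path does the saddle point of this step lie, and does that go with the other steps of its class?

Begin with the groups, as the drawing gives them: `CO[B:3](OC)[CH2:6]/[CH:9]=[CH:8]/Cl.FC[CH:4]=[O:1]>>CO[B:3](OC)[O:1][C@H:4](CF)[C@H:8](Cl)[CH:9]=[CH2:6]`. On the left stands `CO[B:3]([CH2:6]/[CH:9]=[CH:8]/Cl)OC`. Its boron atom B3 carries two methoxy groups and one carbon, C6, a methylene. C6 is bonded to C9, and C9 is joined by a double bond to C8. C8 carries a chlorine and one hydrogen, so the chlorine sits directly on a reacting atom. Beside it stands `[O:1]=[CH:4]CF`. Its carbonyl carbon C4 carries one hydrogen and a fluoromethyl group, so the fluorine sits one carbon away from C4. Its oxygen O1 is bonded to C4 alone.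

The step drawn here, read from left to right, is an allylboration of an aldehyde.

Now follow the atoms through to the product, `[CH2:6]=[CH:9][C@@H:8](Cl)[C@@H:4](CF)[O:1][B:3](OC)OC`. Two bonds form and one breaks. C8-C4 forms, a new carbon-carbon bond between the chlorine-bearing carbon and the carbonyl carbon. B3-O1 forms, a new bond between the boron and the carbonyl oxygen. C6-B3 breaks, and the boron parts from the methylene carbon. Three further bonds change their order as drawn: C9-C6 rises to a double bond, C8-C9 drops to a single bond, and O1-C4 drops to a single bond.

Read the product atom by atom. B3 has three bonds on both sides of the arrow: in the product they go to the two methoxy oxygens and to O1. O1 now links C4 to the boron. C4 keeps its hydrogen and its fluoromethyl group. C8 keeps its hydrogen and its chlorine, and it now carries a vinyl group made of C9 and C6. Both C4 and C8 bear four different groups in the product, and the drawing gives each a defined configuration.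

The atoms that take part are B3, O1, C4, C8, C9 and C6. At the saddle point these six form a ring, a chair. On that ring B3 holds the two methoxy groups, C4 the fluoromethyl group and C8 the chlorine, while C6 and C9 carry hydrogens alone.

A bond's progress is the share made of its change in Wiberg bond order from end to end of the path; the energies, electronic, in the gas phase, at B3LYP-D3(BJ)/def2-SVP, count from the complex of the two partners. 12.1 kcal/mol up to the saddle point, -33.8 kcal/mol from end to end of the path. The saddle point in numbers: C8-C4 2.27 Å (bond order 0.29), B3-O1 1.58 Å (bond order 0.65) and C6-B3 1.74 Å (bond order 0.67). There the three forming and breaking bonds have come 39% of their way on the mean; in its class, 67 steps computed alike, the median is 38% and eight of ten lie between 29% and 45%: this step lies inside that span. Of these steps the half with a reaction energy of -36.4 kcal/mol or under has its saddle points at a median of 34%, the other half at 43%: in this class the bonds have come less far at the saddle points of the more downhill steps; this step is of the less downhill half. Beside two other classes computed alike, from the most downhill on, each with its median reaction energy and the median of how far the bonds have come at its saddle points: this step's own class, 67 steps: -36.4 kcal/mol, 38%; 415 steps of the kind a 1,3-dipolar cycloaddition of a nitrone to an alkene: -20.9 kcal/mol, 39%; 409 steps of the kind a retro-hetero-Diels-Alder loss of carbon dioxide from a 3,6-dihydro-2-pyranone to a diene: -0.4 kcal/mol, 53%. In this step's class the bonds have come within 9 points of the class's median in eight of ten or more of the steps: so much to allow for on a next step of the class; less far the more downhill that next step is.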